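Which bonds have to change from left to right in `CO/[CH:1]=[CH:7]/[CH2:9][B:4](OC)OC.FC[CH:5]=[O:2]>>CO[C@H:1]([CH:7]=[CH2:9])[C@H:5](CF)[O:2][B:4](OC)OC`, and what margin do I keep for a further step of this kind?

Two bonds have to be made, C1-C5 and B4-O2, and one has to be broken, C9-B4. As drawn, from left to right, this step is an allylboration of an aldehyde.

Start with the left side. One molecule is a boronic ester: B4 carries two methoxy groups and the methylene carbon C9, and C9 is joined to C7. C7 is double-bonded to C1, which carries a methoxy group and one hydrogen. The other molecule is fluoroacetaldehyde: its carbonyl carbon C5 is double-bonded to O2 and carries one hydrogen and a fluoromethyl group.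

The right side is a single molecule, a borate ester. B4 leaves C9 and passes to O2, so three oxygens surround boron. C1-C7 drops to a single bond, O2-C5 drops to a single bond, and C7-C9 rises to a double bond. C9 is now the methylene end of a vinyl group on C1. C1 and C5 are neighbouring stereocentres, each drawn with a defined configuration: C1 bears the methoxy group, a hydrogen and the vinyl group, and C5 bears O2, a hydrogen and the fluoromethyl group.

The energies are electronic, in the gas phase; reaction energies are differences between the separate, relaxed molecules of the two sides; both levels are run on one set of geometries, from B3LYP-D3(BJ)/def2-SVP. This step's reaction energy is -47.2 kcal/mol at B3LYP-D3(BJ)/def2-SVP and -45.1 kcal/mol at ωB97M-V/def2-TZVP; the shift is +2.1 kcal/mol. Within the class, over 98 counted steps, the same change of level shifts the reaction energy by +2.0 kcal/mol in the median, by +0.6 kcal/mol to +2.9 kcal/mol in eight of ten; this step is among those counted and lies inside that span. On a further step of the class, the class's rule gives its reaction energy at ωB97M-V/def2-TZVP as the one at B3LYP-D3(BJ)/def2-SVP plus 2.0 kcal/mol, allowing 1.4 kcal/mol, that span's farthest reach from its median; that margin is on the change of level alone. Worked on this step, -47.2 kcal/mol plus 2.0 kcal/mol makes -45.2 kcal/mol, against -45.1 kcal/mol at ωB97M-V/def2-TZVP; the difference, 0.1 kcal/mol, is inside the margin.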